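`CS[C:6](=[S:5])[O:8][CH2:2][CH2:1]O[Si](C)(C)C`

Start with the two carbons of the chain, C1 and C2, and read what sits on them. C1 carries two hydrogens, one of them named H1, and a trimethylsilyloxy group: an oxygen bonded to a silicon with three methyl groups. C2 carries two hydrogens and O8. And what is O8 attached to? It is attached to C6, the carbon of a dithiocarbonate group, which also bears a methylthio group and a double bond to S5. Written with its labels, the step is `CS[C:6](=[S:5])[O:8][CH2:2][CH2:1]O[Si](C)(C)C>>CS[C:6]([SH:5])=[O:8].C[Si](C)(C)O[CH:1]=[CH2:2]`. The step drawn here, read from left to right, is a Chugaev elimination.

You have one molecule on the left and two on the right. Which bonds change to get there? Begin with the hydrogen on C1. H1-C1 breaks, and H1-S5 forms. Now look at the link between the chain and the dithiocarbonate group. C2-O8 breaks, and this separates the two products. What is new in the silicon-bearing product? C1-C2 rises to a double bond, which makes it a silyl enol ether: C1 keeps the trimethylsilyloxy group and one hydrogen, and C2 is a methylene end. What is new in the other product? O8-C6 rises to a double bond and C6-S5 drops to a single bond, and S5 now bears the former H1 as a thiol group. Where do the reacting atoms stand at the saddle point? S5, C6, O8, C2, C1 and H1 form a ring of six atoms there.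

Both barriers are electronic energies in the gas phase, counted from the reactant at its lowest located minimum, on geometries from B3LYP-D3(BJ)/def2-SVP. This step's barrier reads 48.2 kcal/mol at M06-2X/def2-TZVP and 45.9 kcal/mol at ωB97M-V/def2-TZVP, a move by -2.3 kcal/mol. Over 94 steps of the class, computed alike, that change has a median of -1.6 kcal/mol; its middle eight tenths run from -2.0 kcal/mol to -1.1 kcal/mol: this step lies under the lower end of that span. For a next step of this class computed alike: add the class's median to the barrier at M06-2X/def2-TZVP and allow for 0.5 kcal/mol: in eight of ten or more of these steps the sum lay that near the barrier at ωB97M-V/def2-TZVP. On this step itself 48.2 kcal/mol with the median added gives 46.6 kcal/mol, 0.7 kcal/mol from the 45.9 kcal/mol at ωB97M-V/def2-TZVP: outside that allowance; taken as it is, the barrier at M06-2X/def2-TZVP misses that at ωB97M-V/def2-TZVP by 2.3 kcal/mol; this step is itself among the 94 steps counted.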